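`C[C:5][Cl:7].COC[SiH:1](C)C`

Which bonds have to be made and broken among C5, Si1 and H1 can be read from the drawn reaction, `C[C:5][Cl:7].COC[SiH:1](C)C>>COC[Si:1](C)(C)[C@@H:5](C)[Cl:7]`. As drawn, from left to right, this step is an insertion of a singlet carbene into the Si-H bond of a hydrosilane. On the left stands the carbene `C[C:5][Cl:7]`, whose C5 has two neighbours, a methyl group and Cl7. The second reactant is the hydrosilane `COC[SiH:1](C)C`: Si1 carries H1, two methyl groups and a methoxymethyl group, whose ether oxygen lies two bonds from Si1. The right side holds one molecule, `COC[Si:1](C)(C)[C@@H:5](C)[Cl:7]`. C5-Si1 forms, C5-H1 forms, and Si1-H1 breaks: H1 passes from Si1 to C5, and both new bonds end at C5. In the product, C5 carries four different groups, namely Si1, the former H1, Cl7 and a methyl group, and it is a stereocentre, drawn as one configuration. Si1 again has four neighbours, with C5 in the place of H1. The geometries come from B3LYP-D3(BJ)/def2-SVP and stay the same at both levels; each reaction energy is taken between the separate, relaxed molecules of the two sides; the energies are electronic, in the gas phase. This step's reaction energy reads -95.4 kcal/mol at B3LYP-D3(BJ)/def2-SVP and -91.6 kcal/mol at ωB97M-V/def2-TZVP: the reaction energy shifts by +3.8 kcal/mol. For this class (39 counted steps), the median shift is +2.9 kcal/mol, with eight of ten between +1.6 kcal/mol and +3.8 kcal/mol; this step, one of those counted, lies at the upper end of that span. For a further step of this class, its reaction energy at B3LYP-D3(BJ)/def2-SVP plus 2.9 kcal/mol stands for the one at ωB97M-V/def2-TZVP; the margin is 1.3 kcal/mol, as far as that span reaches from the median; that margin is on the change of level alone. On this step: -95.4 kcal/mol plus 2.9 kcal/mol gives -92.5 kcal/mol; at ωB97M-V/def2-TZVP the calculation gives -91.6 kcal/mol, a gap of 0.9 kcal/mol, inside the margin.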